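`CCCc1ccc[c:5]([C:7](=O)[N:9]=[N+:3]=[N-:8])c1`

What is the barrier of this step, and how does its number depend on the kind of energy and on the level of theory? C7 is a carbonyl carbon with two neighbours besides its oxygen: the ring carbon C5 and N9, the inner nitrogen of the azide chain N9, N3, N8. The ring carries a propyl group meta to C5. The reaction as drawn is `CCCc1ccc[c:5]([C:7](=O)[N:9]=[N+:3]=[N-:8])c1>>CCCc1ccc[c:5]([N:9]=[C:7]=O)c1.[N:3]#[N:8]`.

The step drawn here, read from left to right, is a Curtius rearrangement.

C5-N9 forms, while C5-C7 and N9-N3 break. C7-N9 rises to a double bond, N3-N8 rises to a triple bond, and N3 leaves with N8 as dinitrogen.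

The forecaster reasoned that the aryl migration and the loss of dinitrogen would run synchronously through one transition state, with no nitrene on the way. It reasoned that this synchrony and the migrating aryl group should ease the climb, and that the meta propyl group should have a negligible effect. The forecaster expected the release of dinitrogen and the new carbon-nitrogen double bond to carry the reaction energy.

For everything below, energies are given in electronic energy at ωB97M-V/def2-TZVP//B3LYP-D3(BJ)/def2-SVP in the gas phase, unless something else is named, and a barrier is counted from the reactant at its lowest located minimum. The calculation yields a barrier in electronic energy above the reactant at its lowest located minimum at ωB97M-V/def2-TZVP//B3LYP-D3(BJ)/def2-SVP in the gas phase that comes to 31.9 kcal/mol. On the height of this climb, the blind forecast of 27.0 kcal/mol for the barrier in electronic energy above the reactant at its lowest located minimum at ωB97M-V/def2-TZVP//B3LYP-D3(BJ)/def2-SVP in the gas phase was 4.9 kcal/mol too low.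

The bare electronic energy is only the starting kind. Zero-point energy brings a barrier in electronic energy with zero-point energy above the reactant at its lowest located minimum at ωB97M-V/def2-TZVP//B3LYP-D3(BJ)/def2-SVP in the gas phase that comes to 28.7 kcal/mol. Enthalpy then gives a barrier in enthalpy above the reactant at its lowest located minimum at ωB97M-V/def2-TZVP//B3LYP-D3(BJ)/def2-SVP in the gas phase that comes to 29.3 kcal/mol.

The free energy of activation is the difference in Gibbs free energy between the saddle point and the reactant, the quantity that enters the rate constant. The harmonic treatment gives a barrier in free energy (harmonic, 1 atm) above the reactant at its lowest located minimum at ωB97M-V/def2-TZVP//B3LYP-D3(BJ)/def2-SVP in the gas phase that comes to 26.7 kcal/mol. With the low modes treated after Grimme, the figure is a barrier in free energy (low modes after Grimme, 1 atm) above the reactant at its lowest located minimum at ωB97M-V/def2-TZVP//B3LYP-D3(BJ)/def2-SVP in the gas phase that comes to 27.6 kcal/mol. The standard state comes next: the harmonic treatment has a barrier in free energy (harmonic, 1 M) above the reactant at its lowest located minimum at ωB97M-V/def2-TZVP//B3LYP-D3(BJ)/def2-SVP in the gas phase that comes to 26.7 kcal/mol. The Grimme treatment has a barrier in free energy (low modes after Grimme, 1 M) above the reactant at its lowest located minimum at ωB97M-V/def2-TZVP//B3LYP-D3(BJ)/def2-SVP in the gas phase that comes to 27.6 kcal/mol.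

The level of theory is the other thing to vary. Keeping the structures of the saddle point and of the minima on both sides as B3LYP-D3(BJ)/def2-SVP gave them, the barrier in electronic energy above the reactant at its lowest located minimum in the gas phase is 41.0 kcal/mol at B3LYP-D3(BJ)/def2-SVP, 35.4 kcal/mol at B3LYP/6-31G(d), 34.2 kcal/mol at B3LYP-D3(BJ)/def2-TZVP, 45.8 kcal/mol at PBE0-D3(BJ)/def2-SVP and 31.9 kcal/mol at ωB97M-V/def2-TZVP. Against the geometry's own level, in electronic energy in the gas phase, the change from B3LYP-D3(BJ)/def2-SVP to B3LYP/6-31G(d)//B3LYP-D3(BJ)/def2-SVP lowers the barrier, counted from the reactant at its lowest located minimum, by 5.6 kcal/mol. Next, in electronic energy in the gas phase, the change from B3LYP-D3(BJ)/def2-SVP to B3LYP-D3(BJ)/def2-TZVP//B3LYP-D3(BJ)/def2-SVP lowers the barrier, counted from the reactant at its lowest located minimum, by 6.7 kcal/mol. Finally, in electronic energy in the gas phase, the change from B3LYP-D3(BJ)/def2-SVP to PBE0-D3(BJ)/def2-SVP//B3LYP-D3(BJ)/def2-SVP raises the barrier, counted from the reactant at its lowest located minimum, by 4.9 kcal/mol.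

The step ends with a -54.1 kcal/mol reaction energy in electronic energy between the minima at the two ends of the path at ωB97M-V/def2-TZVP//B3LYP-D3(BJ)/def2-SVP in the gas phase. The geometry's own level has a -46.1 kcal/mol reaction energy in electronic energy between the minima at the two ends of the path at B3LYP-D3(BJ)/def2-SVP in the gas phase. The products show a -53.0 kcal/mol reaction energy in electronic energy between the separate, relaxed molecules of the two sides at ωB97M-V/def2-TZVP//B3LYP-D3(BJ)/def2-SVP in the gas phase. The blind forecast of -35.0 kcal/mol for the reaction energy in electronic energy between the separate, relaxed molecules of the two sides at ωB97M-V/def2-TZVP//B3LYP-D3(BJ)/def2-SVP in the gas phase was 18.0 kcal/mol too high.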